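`C=CC[N+:5](=[CH2:7])[O-:8].C=CC[CH:9]=[CH2:2]>>C=CC[N:5]1[CH2:7][C@H:9](CC=C)[CH2:2][O:8]1`

`C=CC[N+:5](=[CH2:7])[O-:8].C1CC1[CH:9]=[CH2:2]>>C=CC[N:5]1[CH2:7][C@H:9](C2CC2)[CH2:2][O:8]1`

Taken from left to right as drawn, the one reaction is a 1,3-dipolar cycloaddition of a nitrone to an alkene and so is the other.

In the allyl member and the cyclopropyl member alike, the left-hand side holds the same nitrone: N5 carries an allyl group, a double bond to the methylene carbon C7 and a single bond to O8, with a formal positive charge on N5 and a formal negative charge on O8. Its partner in each case is a terminal alkene with a double bond between C9 and C2, where C2 is a methylene carbon and C9 bears one hydrogen and the group that varies. The right-hand side of each reaction is one neutral molecule with a five-membered ring of the atoms N5, C7, C9, C2 and O8. Two bonds are new on that side: C7-C9 and O8-C2. C7-N5 drops to a single bond, and C9-C2 drops to a single bond. Every pair of atoms bonded on the left stays bonded on the right, and the two formal charges are gone. The allyl member has an allyl group on C9, joined through its methylene carbon; the cyclopropyl member has a cyclopropyl group there, joined through a carbon of its three-membered ring. On each side this group is bonded directly to C9, an atom whose bonds change: on the left-hand side C9 is an alkene carbon, on the right-hand side a ring carbon bonded to C7 and C2.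

One definition serves both members: right-hand side less left-hand side, taken between the separate, relaxed molecules of the two sides; lower means more negative or less positive, and a lower member is named only where the two differ by more than 1.0 kcal/mol; the reaction energies compared are electronic ones, from the single level B3LYP-D3(BJ)/def2-SVP; the same structures, those optimised in the gas phase, are used in both media. In the gas phase the allyl member shows a reaction energy of -31.4 kcal/mol, the cyclopropyl member one of -29.3 kcal/mol; the difference comes to 2.1 kcal/mol, and the lower value belongs to the allyl member. The allyl member's reaction energy in a conductor-like polarizable continuum model of acetonitrile amounts to -28.6 kcal/mol, the cyclopropyl member's to -26.1 kcal/mol: the allyl member is lower in reaction energy by 2.5 kcal/mol. The difference, the cyclopropyl member's reaction energy less the allyl member's, is what a formal exchange would cost or give: the cyclopropyl member's reaction forwards together with the allyl member's backwards. The step from the gas phase to the conductor-like model of acetonitrile changes the reaction energy of the allyl member by +2.8 kcal/mol and that of the cyclopropyl member by +3.2 kcal/mol; the difference was +2.1 kcal/mol and becomes +2.5 kcal/mol: a change of 0.4 kcal/mol. The count for this class covers 286 pairs built from 353 reactions: signs aside, the median is 3.9 kcal/mol for a reaction energy's shift and 0.7 kcal/mol for a difference's change, and 1.4 kcal/mol bounds the change in eight pairs out of ten; ranking is possible in the gas phase for 195 pairs: in the conductor-like model of acetonitrile the ranking comes out the same in 161, opposite in none, too close to call in 34; that count includes this pair. In the case of one more pair from this class, take the difference in the conductor-like model of acetonitrile to be its value in the gas phase: within 1.4 kcal/mol of that value eight times out of ten; of the 195 ranked pairs the ranking survives in 161; single reaction energies are shifted at least twice as much, 3.9 kcal/mol against 0.7 kcal/mol in the median; what is measured is the change of medium, not the error of the continuum model. In this pair the difference changes by 0.4 kcal/mol, within the rule's 1.4 kcal/mol; and the allyl member keeps the lower reaction energy from the gas phase to the conductor-like model of acetonitrile.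

How often such an estimate holds was counted on some computed cases of the class; for further cases it may hold less often.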